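Study notes on one step, starting at the reactant end of the path, where every bond still stands as drawn on the left: `C/[N+:8]([CH2-:5])=[CH:4]/[C:7](C)=[O:1].CCOC[C:3]#[CH:6]>>CCOC[C:3]1=[CH:6][CH2:5][N:8](C)[C@H:4]1[C:7](C)=[O:1]`.

The step drawn here, read from left to right, is a 1,3-dipolar cycloaddition of an azomethine ylide to an alkyne.

Left side, one partner at a time. In `[CH2-:5]/[N+:8](C)=[CH:4]\[C:7](C)=[O:1]`, N8 carries the formal plus charge and the neighbouring C5, a methylene end, carries the formal minus charge. N8 also holds a methyl group and is double-bonded to C4. C4 has one hydrogen and the acetyl group, whose carbonyl carbon is C7 and whose oxygen is O1. The other partner, `[CH:6]#[C:3]COCC`, has C3 triple-bonded to C6. C6 is the terminal carbon with its hydrogen, and C3 carries the ethoxymethyl group.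

Right side: the product, `CCOC[C:3]1=[CH:6][CH2:5][N:8](C)[C@H:4]1[C:7](C)=[O:1]`, has a five-membered ring holding one nitrogen, and its formal charges are gone. Going round that ring, C3 is bonded to C6, C6 to C5, C5 to N8, N8 to C4 and C4 back to C3. Two bonds form, C4-C3 and C5-C6. C3-C6 is drawn triple on the left and double on the right, and C4-N8 double on the left and single on the right. C5-N8, C4-C7 and C7-O1 are drawn alike on both sides. The acetyl group stays on C4, and C4 is a stereocentre as drawn.

Conventions for everything below: the level is B3LYP-D3(BJ)/def2-SVP in the gas phase, the energies are given in electronic energy and a barrier is counted from the complex of the two partners, unless something else is named. The bond orders are of Wiberg's kind, in the IAO basis.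

Now watch the atom pairs C4, C3 and C5, C6 along the path. 24% into the stretch of the path in which the bonds change, the electronic energy at B3LYP-D3(BJ)/def2-SVP in the gas phase stands at 9.0 kcal/mol above the complex of the two partners; C4-C3 is 2.62 Å long (bond order 0.13), C5-C6 is 2.40 Å long (0.21).

Where does the transition state lie? The transition state is reached at 30% of the stretch of the path in which the bonds change.

How high is it? In the calculation the step has a 9.4 kcal/mol barrier above the complex of the two partners, in electronic energy at B3LYP-D3(BJ)/def2-SVP in the gas phase. Beside it stands a 10.7 kcal/mol barrier above the complex of the two partners, in electronic energy at ωB97M-V/def2-TZVP//B3LYP-D3(BJ)/def2-SVP in the gas phase.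

How far have the two forming bonds come at that transition state? At the transition state the two forming bonds stand, on average, at 22% of their change in bond order; under 40% counts as early and over 60% as late, so it is early; the per cent of the stretch measures something else, the place on the way. In that transition state the acetyl carbonyl group is s-cis to the reacting C4-N8 double bond. The path runs in one stage.

Back to C4-C3 and C5-C6. 97% into the stretch of the path in which the bonds change, the electronic energy at B3LYP-D3(BJ)/def2-SVP in the gas phase stands at 48.6 kcal/mol below the complex of the two partners; C4-C3 is 1.65 Å long (bond order 0.90), C5-C6 is 1.54 Å long (0.99). The path goes on beyond the point at 97% of that stretch: the energy there is still 9.8 kcal/mol above the minimum at the product end of the path. The calculation finds a reaction energy of -58.4 kcal/mol between the minima at the two ends of the path, in electronic energy at B3LYP-D3(BJ)/def2-SVP in the gas phase.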